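The bonds to break in `N#C[C:9]1=[C:2](C#N)[C@@H:7]2[CH2:6][CH2:11][C@H:4]1[CH:5]=[C:8]2c1c(F)c(F)c(F)c(F)c1F>>N#C[c:9]1[c:2](C#N)[cH:7][c:8](-c2c(F)c(F)c(F)c(F)c2F)[cH:5][cH:4]1.[CH2:6]=[CH2:11]` are C7-C6 and C4-C11, and no new bond joins atoms that were apart: everything that is made comes from bonds between atoms already joined, which change their order. The step drawn here, read from left to right, is a retro-Diels-Alder loss of an alkene from a bicyclooctadiene to an arene.

The reactant `N#C[C:2]1=[C:9](C#N)[C@@H:4]2[CH:5]=[C:8](c3c(F)c(F)c(F)c(F)c3F)[C@H:7]1[CH2:6][CH2:11]2` is a six-membered carbon ring of C2, C7, C8, C5, C4 and C9, with a two-carbon bridge of C6 and C11 spanning its opposite corners, C7 and C4. Each of these two bridgeheads carries one hydrogen: C7 is bonded to C2, C8 and C6, and C4 to C9, C5 and C11. C6 and C11 are methylene carbons joined by a single bond. The ring holds two drawn double bonds, C2-C9 and C5-C8. C2 and C9 each carry a cyano group. C8 carries a pentafluorophenyl ring, a benzene ring with fluorine on all five of its remaining positions, and C5 carries one hydrogen.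

When C7-C6 and C4-C11 break, the bridge leaves as one piece of two carbons. C11-C6 rises to a double bond, and these carbons leave as ethylene, `C=C`. In the six-membered ring, C7-C2, C7-C8, C9-C4 and C4-C5 gain double-bond character, while C2-C9 and C5-C8 drop in bond order from the double bonds drawn in the reactant. No bond of the cyano groups or of the pentafluorophenyl ring changes. What is new in `N#C[c:9]1[cH:4][cH:5][c:8](-c2c(F)c(F)c(F)c(F)c2F)[cH:7][c:2]1C#N` is the benzene ring on those six carbons, with cyano groups on neighbouring C2 and C9, the pentafluorophenyl ring on C8, and one hydrogen each on C7, C5 and C4.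

On geometries from B3LYP-D3(BJ)/def2-SVP throughout: electronic energies in the gas phase, with barriers from the reactant at its lowest located minimum. This step's barrier is 34.1 kcal/mol at M06-2X/def2-TZVP and 36.9 kcal/mol at ωB97M-V/def2-TZVP: it moves by +2.8 kcal/mol. In its class, 112 steps computed alike, the same change comes to +3.2 kcal/mol in the median and to between +2.9 kcal/mol and +3.5 kcal/mol in eight of ten: this step lies under the lower end of that span. Add the class's median to a barrier at M06-2X/def2-TZVP: in eight of ten or more of these steps the sum lay within 0.3 kcal/mol of the barrier at ωB97M-V/def2-TZVP; on a next step of the class allow for as much. For this step the sum is 37.3 kcal/mol and the barrier at ωB97M-V/def2-TZVP 36.9 kcal/mol: 0.4 kcal/mol apart, outside the allowance; with nothing added the two barriers lie 2.8 kcal/mol apart; this step is itself among the 112 steps counted.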